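Which bonds have to be made and broken in `C/[CH:1]=[CH:2]/[CH:6]=[O:9]>>C[CH:1]1[O:9][CH:6]=[CH:2]1`, and how firm is the barrier of this step?

Let us take the bonds in turn. No bond has to be broken outright. One bond has to be made, C1-O9. Three bonds stay in place and change their order: C2-C1 drops to a single bond, C6-O9 drops to a single bond, and C6-C2 rises to a double bond. In this step a carbon-oxygen bond forms, a carbon-carbon single bond becomes a double bond, a carbon-carbon double bond becomes a single bond and a carbon-oxygen double bond becomes a single bond; the steps of its class, steps that start from one molecule, taken from a public data set and computed anew, all share this pattern of bonds between the same elements. In the steps of one class the same bonds change and the same ones share an atom; the members have at most 9 non-hydrogen atoms.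

Now look at what carries those bonds. The reactant is crotonaldehyde, an open chain of four carbons that ends in O9. C1 bears a methyl group and one hydrogen. C2 bears one hydrogen and links C1 to C6. C6 is the aldehyde carbon, with one hydrogen of its own, and O9 is its carbonyl oxygen, joined to nothing else. As drawn, the methyl group and C6 stand trans across the C2-C1 double bond.

The product is a ring of four atoms, C1, C2, C6 and O9, closed by the new C1-O9 bond. C1 now bears four single bonds, to the methyl group, a hydrogen, C2 and O9. O9 is now a ring oxygen between C1 and C6, and the ring's double bond lies between C2 and C6.

Both barriers are electronic energies in the gas phase, counted from the minimum at the reactant end of the path, on geometries from B3LYP-D3(BJ)/def2-SVP. This step's barrier is 51.6 kcal/mol at B3LYP/def2-SVP and 51.4 kcal/mol at B3LYP-D3(BJ)/def2-SVP: it moves by -0.2 kcal/mol. Its class, 123 steps computed alike, has a median of +0.3 kcal/mol for that change, with eight of ten from -0.2 kcal/mol to +0.7 kcal/mol: this step lies at the lower edge of that span. The class's median move is small, +0.3 kcal/mol, so it is the allowance that counts; what carries over to a next step computed alike is the barrier at B3LYP/def2-SVP plus the class's median, with an allowance of 0.5 kcal/mol, as an estimate of the barrier at B3LYP-D3(BJ)/def2-SVP: the sum lay that near in eight of ten or more of the steps counted. Taken as it is, this step's barrier at B3LYP/def2-SVP misses the one at B3LYP-D3(BJ)/def2-SVP by 0.2 kcal/mol; adding the median gives 51.9 kcal/mol and leaves 0.5 kcal/mol: within the allowance; on this step the median added makes the miss larger, not smaller. This step is itself among the 123 steps counted.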